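Let us read the drawing before anything else. Our reactant is `[H]/N=[CH:4]\[C:2](N)=[C:5](\N)[N:7](N)N`. C4 is the carbon of the imine group; it carries one hydrogen and is bonded to C2. C2 bears an amino group and is double-bonded to C5. C5 bears an amino group as well and is bonded to N7, and N7 itself carries two amino groups. The products are `N[C:2]#[C:5]N` and `[H]/N=[CH:4]\[N:7](N)N`. Between these pictures N7-C4 forms, C2-C4 breaks and N7-C5 breaks. In the product drawing C2 and C5 share a triple bond. The four reacting atoms C4, C2, C5 and N7 make up a ring of four at the transition state.

What would one say from the structures alone? The forecaster reasoned that the amino groups on C2 and C5 could stabilise positive charge at these carbons, and that this should ease the departure of N7 from C5. It reasoned that the two amino groups on N7 should make it a better leaving nitrogen, and that its lone pair should be nucleophilic enough to attack C4. The forecaster expected N7-C5 to be strongly stretched at the saddle point. It thought that N7 should come close to C4, since the alkene geometry would place the two atoms near each other in the reactant. The forecaster judged the two bonds to N7 to be close in progress, and it expected the N7-C5 cleavage to be further along since ionisation at C5 should be helped by the donors. For the barrier, the forecaster expected a high value, built from an unfavourable reaction energy and a further cost that it assigned to the four-centre arrangement.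

The energies are electronic energies at B3LYP-D3/TZVP in the gas phase, each side as the set optimised it, each molecule on its own: the energies and the saddle point come from the RGD1 data set, which assigned the saddle point to this reaction with a trained classifier and reports no path followed from it at a DFT level. Ours are the bond orders (Wiberg, IAO basis) and the IAO charges, at B3LYP-D3(BJ)/def2-SVP on the set's geometries.

Now to the geometry of the ring. The optimised saddle point has 1.58 Å for N7-C4 and 1.61 Å for C2-C4 and 2.24 Å for N7-C5 at the transition state. On the new bond, the forecast of 1.75 Å for N7-C4 was 0.17 Å too long. The forecast of 2.10 Å for N7-C5 was 0.14 Å too short, which counts as a hit.

How far has each bond come? In shares of bond-order change, N7-C4 has made 68% of its change in bond order, and N7-C5 has made 78% of its change in bond order. For the carbon-carbon bond, C2-C4 has made 28% of its change in bond order. At the transition state, N7-C5 is further along than C2-C4, and at the transition state, N7-C4 is further along than C2-C4. Concerning the two bonds to N7, the blind forecast that N7-C5 would be further along than N7-C4 at the transition state has the numbers leaning in its favour: they put N7-C5 ahead, though not by enough on every measure for a firm call. As for where the saddle point sits between the two sides, the transition state is central.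

How high is it? The calculation finds a barrier above the reactant that comes to 78.5 kcal/mol. The blind forecast of 75.0 kcal/mol for the barrier was 3.5 kcal/mol too low. Comparing the two sides, we have a 43.3 kcal/mol reaction energy. The way back meets a reverse barrier of 35.2 kcal/mol above the separate products.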